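`C/[N:5]=[N+:9](\C)[N-:8]C(=O)C(F)(F)F.Cl[C:3]#[CH:7]>>C[N:5]1[N:9](C)[N:8](C(=O)C(F)(F)F)[CH:7]=[C:3]1Cl`

`CCC[N-:8]/[N+:9](C)=[N:5]/C.Cl[C:3]#[CH:7]>>CCC[N:8]1[N:9](C)[N:5](C)[C:3](Cl)=[CH:7]1`

One class holds both reactions shown: taken from left to right as drawn, either one is a 1,3-dipolar cycloaddition of an azimine to an alkyne.

The single change between the two sits on N8: the trifluoroacetyl member carries a trifluoroacetyl group there, the propyl member a propyl group. On the left-hand side of each reaction stand two molecules. One is the azimine, a chain of three nitrogens, N5, N9 and N8, with a methyl group on N5 and another on N9; N9 bears a formal plus charge, N8 a formal minus charge, and N5-N9 is a double bond. The other is the alkyne, with chlorine on C3 and hydrogen on C7. On the right-hand side stands one molecule, a five-membered ring of N5, N9, N8, C7 and C3. Two bonds form, N5-C3 and N8-C7, and these close the ring. N5-N9 drops to a single bond, and C3-C7 goes from a triple bond to a double bond. The formal charges on N9 and N8 are gone. The changed group is attached directly to N8 on both sides: on the left, N8 is the negatively charged end of the chain; on the right, it is a ring atom joined to C7.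

Neither the level nor the medium changes: each number is a reaction energy at B3LYP-D3(BJ)/def2-SVP in the gas phase; which member has the lower, that is the more negative, reaction energy is said only for differences above 1.0 kcal/mol; a reaction energy is, for both members, the difference between the separate, relaxed molecules of the two sides, left-hand side subtracted from right-hand side; reactants and products keep the structures optimised at B3LYP-D3(BJ)/def2-SVP, where their harmonic frequencies are computed as well; the conditions behind a free energy are an ideal gas at 1 atm for each molecule, and 298.15 K; two molecules end as one in both reactions: translation and rotation are given up for vibration, a loss of entropy that the free energy counts and the electronic energy does not.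

Taken in electronic energy, the reaction energy is -69.6 kcal/mol in the trifluoroacetyl member's case and -59.2 kcal/mol in the propyl member's; the difference comes to 10.4 kcal/mol, and the lower value belongs to the trifluoroacetyl member.

The trifluoroacetyl member has a reaction energy of -52.6 kcal/mol in free energy, the propyl member one of -43.5 kcal/mol, so that the trifluoroacetyl member lies 9.1 kcal/mol lower.

The difference, the propyl member's reaction energy less the trifluoroacetyl member's, is itself a reaction energy: that of a formal exchange, the propyl member's reaction run forwards and the trifluoroacetyl member's run backwards.

As the kind of energy changes, the trifluoroacetyl member's reaction energy shifts by +17.0 kcal/mol, the propyl member's by +15.7 kcal/mol: the difference goes from +10.4 kcal/mol to +9.1 kcal/mol, a change of 1.3 kcal/mol.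

From 377 reactions of this class 570 pairs were formed and counted: 0.7 kcal/mol is the median size of a difference's change, 17.1 kcal/mol that of a reaction energy's shift; in eight pairs out of ten the change is 1.3 kcal/mol or less; a lower member can be named in electronic energy in 447 pairs: in free energy the same member is lower in 418, the other in 1, and the call is too close in 28; this pair is part of that count.

In the case of one more pair from this class, the difference in electronic energy is kept as the estimate in free energy, with 1.3 kcal/mol either way covering eight cases out of ten; the ranking is kept in 418 of 447 ranked pairs; one reaction energy alone shifts by 17.1 kcal/mol in the median, at least double the 0.7 kcal/mol of a difference; the counts compare one setting with the other and give no verdict on the harmonic treatment.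

This pair: a change of 1.3 kcal/mol in the difference, within the 1.3 kcal/mol that covers eight pairs in ten; the trifluoroacetyl member stays the lower member, in electronic energy and in free energy.

How often such an estimate holds was counted on some computed cases of the class; for further cases it may hold less often.

With the geometries unchanged, a better level, ωB97M-V/def2-TZVP, gives electronic reaction energies of -66.9 kcal/mol for the trifluoroacetyl member and -58.7 kcal/mol for the propyl member.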